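Student: Which bonds have to be made and which have to be broken in `C/[N:5]=[CH:1]/[O:9][C:2](=O)C(F)(F)F>>C[N:5]([CH:1]=[O:9])[C:2](=O)C(F)(F)F`?

Tutor: N5-C2 has to form, and O9-C2 has to break. The step drawn here, read from left to right, is a Mumm rearrangement. Start on the left of the arrow, where the molecule is an open chain with no ring in it. C1 carries one hydrogen, a double bond to N5 and a single bond to O9. N5 has, besides C1, one other neighbour, a methyl group. O9 links C1 to C2, and C2 is the carbon of an acyl group, with a carbonyl oxygen of its own and a trifluoromethyl group. On this side the acyl group stands on oxygen. On the right of the arrow stands an imide, an open chain as well and an isomer of the molecule on the left. Its N5 has three single bonds, to the methyl group, to C1 and to C2. Its C1 is a formyl carbon, with one hydrogen and a double bond to O9, and O9 has C1 as its sole neighbour. C2 passes from O9 to N5. C1-O9 rises to a double bond, and C1-N5 drops to a single bond.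

One set of geometries, optimised at B3LYP-D3(BJ)/def2-SVP, serves both levels; the energies are electronic, in the gas phase; by reaction energy is meant the difference between the reactant and the product, each at its lowest located minimum. At B3LYP-D3(BJ)/def2-SVP this step's reaction energy is -23.5 kcal/mol; at B3LYP-D3(BJ)/def2-TZVP it is -20.1 kcal/mol: a shift of +3.4 kcal/mol. Among the 147 steps counted for this class, the shift has its median at +2.1 kcal/mol; +1.2 kcal/mol to +2.8 kcal/mol holds eight of ten; this step, one of those counted, lies over that span. As to a further step of the class, add 2.1 kcal/mol to the value at B3LYP-D3(BJ)/def2-SVP, and the result estimates that step's reaction energy at B3LYP-D3(BJ)/def2-TZVP, usually to within 0.9 kcal/mol, as far as that span reaches from the median; the margin tells how well the one level can stand in for the other in this class, not how accurate either is. For this step the rule yields -23.5 kcal/mol plus 2.1 kcal/mol, that is -21.4 kcal/mol; the value computed at B3LYP-D3(BJ)/def2-TZVP is -20.1 kcal/mol; the difference, 1.3 kcal/mol, is outside the margin.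

How often such an estimate holds was counted on some computed cases of the class; for further cases it may hold less often.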